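`CC(C)(CC#N)[C:3]#[CH:6].C[BH:8]C`

Two bonds have to be made, C6-B8 and C3-H8, and one has to be broken, B8-H8, in the reaction `CC(C)(CC#N)[C:3]#[CH:6].C[BH:8]C>>CC(C)(CC#N)/[CH:3]=[CH:6]/[B:8](C)C`. The step drawn here, read from left to right, is a hydroboration of an alkyne by a free monomeric borane, boron and hydrogen adding to one side over four centres. The left side holds two molecules. The alkyne `[CH:6]#[C:3]C(C)(C)CC#N` ends in C6, which carries one hydrogen and is triple-bonded to C3. C3 is joined to a branched carbon that bears two methyl groups and a methylene group, and that methylene group carries a cyano group. The borane `C[BH:8]C` has B8 bonded to two methyl groups and to H8. The right side holds one molecule, `C[B:8](C)/[CH:6]=[CH:3]/C(C)(C)CC#N`. H8 passes from B8 to C3, the alkyne carbon next to the branched carbon, while B8 takes the chain end C6, the carbon with its own hydrogen. B8 now has three carbon neighbours and no hydrogen. C6-C3 is drawn triple on the left and double on the right, and each of these two carbons carries one hydrogen in the product. The drawing places B8 trans to the branched carbon across that double bond, which puts B8 and H8 on the same side of it. Each reaction energy is taken between the separate, relaxed molecules of the two sides; the geometries come from B3LYP-D3(BJ)/def2-SVP and stay the same at both levels; the energies are electronic, in the gas phase. This step's reaction energy reads -48.9 kcal/mol at M06-2X/def2-TZVP and -50.7 kcal/mol at ωB97M-V/def2-TZVP; that is a shift of -1.8 kcal/mol. For this class (104 counted steps), the median shift is -1.9 kcal/mol, with eight of ten between -2.3 kcal/mol and -1.4 kcal/mol; among those counted, this step lies inside that span. For a further step of this class, the class's rule gives its reaction energy at ωB97M-V/def2-TZVP as the one at M06-2X/def2-TZVP less 1.9 kcal/mol, give or take 0.5 kcal/mol, that span's farthest reach from its median; what the margin covers is the shift's spread among the counted steps, not the error of either level. Worked on this step, -48.9 kcal/mol less 1.9 kcal/mol makes -50.8 kcal/mol; at ωB97M-V/def2-TZVP the calculation gives -50.7 kcal/mol; the difference, 0.1 kcal/mol, is inside the margin.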